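In `C/C(c1ccncc1)=[C:9]1\[CH2:1][C:7](=O)[O:2]1>>CC(c1ccncc1)=[C:9]=[CH2:1].O=[C:7]=[O:2]`, two bonds have to break, C1-C7 and O2-C9, and both lie in the ring on the left side.

As drawn, from left to right, this step is a loss of carbon dioxide from a 4-alkylidene beta-lactone to an allene.

The left side holds one molecule, built on a four-membered ring of C9, C1, C7 and O2. C1 is a methylene carbon. C7 is the carbonyl carbon, joined by a double bond to an oxygen outside the ring, and O2 is the ring oxygen. C9 carries an exocyclic double bond to a carbon that bears a methyl group and a pyridyl group, the pyridine ring being attached through the carbon opposite its nitrogen. The right side holds two molecules. With the two bonds gone, the ring is cut into a piece holding C1 and C9 and a piece holding C7 and its two oxygens. No new bond joins two atoms that were apart on the left side; each bond that gains order already links its two atoms in the ring. C1-C9 rises to a double bond, and C9 then stands between two double bonds, one to C1 and one to the carbon with the methyl and pyridyl groups: this molecule is the allene, with C1 as its methylene end. C7-O2 rises to a double bond, and C7 then carries one double bond to each oxygen: this molecule is carbon dioxide.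

Everything here is at B3LYP-D3(BJ)/def2-SVP in the gas phase, the geometries and harmonic frequencies too; each reaction energy is the difference between the separate, relaxed molecules of the two sides: what the product side has, less what the reactant side has; throughout this class one molecule becomes two. The electronic reaction energy of this step, 0.5 kcal/mol, becomes -2.7 kcal/mol with zero-point energy: the correction amounts to -3.2 kcal/mol. The correction is a change in zero-point energy, the energy that every vibration keeps even at absolute zero: one molecule ends as two, so some vibrations have turned into free motion, and the product side holds less zero-point energy. Over 8,144 computed steps of every class in which one molecule becomes two (up to 24 non-hydrogen atoms), around a median of -3.8 kcal/mol, four in five of the corrections lie from -5.0 kcal/mol to -2.4 kcal/mol; for any such step of a class not counted here: take 3.8 kcal/mol off its electronic reaction energy; margin 1.4 kcal/mol. Within the class, over 60 counted steps, the correction has its median at -3.1 kcal/mol; -3.3 kcal/mol to -2.9 kcal/mol holds four of five; this step's own correction lies inside that range. The finer rule puts the reaction energy with zero-point energy of a further step of the class at its electronic reaction energy less 3.1 kcal/mol, margin 0.2 kcal/mol, that range's farthest reach from its median; it is the correction's spread that the margin measures: how accurate the reaction energy is at this level is another matter. On this step, by the count of molecules alone, 0.5 kcal/mol less 3.8 kcal/mol gives -3.3 kcal/mol, 0.6 kcal/mol from the computed -2.7 kcal/mol: inside the count's margin of 1.4 kcal/mol. The class's rule, worked likewise: 0.5 kcal/mol less 3.1 kcal/mol gives -2.6 kcal/mol, 0.1 kcal/mol from the computed -2.7 kcal/mol, inside the class's margin of 0.2 kcal/mol; the nearer estimate is the class's.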